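The forecaster saw two structures, the bonds that change, the level and the medium, and it knew what was asked; no number of the calculation reached it. The step as drawn is `Clc1ccc([N:5]=[N+:6]=[N-:1])cc1.CO[C:9]#[C:4]C>>CO[c:9]1[n:5](-c2ccc(Cl)cc2)[n:6][n:1][c:4]1C`. The step drawn here, read from left to right, is a 1,3-dipolar cycloaddition of an azide to an alkyne. Partner A is `[N-:1]=[N+:6]=[N:5]c1ccc(Cl)cc1`, which bears N1, N5 and N6, and partner B is `C[C:4]#[C:9]OC`, which bears C4 and C9.

Anyone can read the main points off these drawings. N5 carries the chlorinated aryl ring, and N1 is the terminal nitrogen of the azide. C9 carries the methoxy group, and C4 carries the methyl group. N5-C9 and N1-C4 are the two new bonds, and they close a five-membered ring.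

What would these structures alone say about the two new bonds? The forecaster reasoned that the methoxy group should make partner B electron rich. It reasoned that the filled orbital of partner B should then meet the empty orbital of partner A. The forecaster expected the filled orbital to be largest at C4 and the empty orbital to be largest at N1. N1-C4 should therefore be the shorter new bond at the transition state. N5-C9 was expected to be the longer one, with the methoxy group and the aryl ring at that end.

And the barrier? The forecaster reasoned that partner A would have to bend and partner B would have to leave linearity before bonding paid off. It thought the electron-rich partner B should lower that cost somewhat. Freezing the two partners into a tight cycle should add some of that cost back. The forecaster inferred one figure for the barrier from these costs. It pictured the transition state as central.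

Now the calculation, and the geometry comes first. The path runs in one stage. The saddle point of that path has N5-C9 at 2.20 Å at the transition state. The forecast of 2.38 Å for N5-C9 turned out 0.18 Å too long. The other new bond stands at N1-C4 at 2.21 Å. The forecast of 2.12 Å for N1-C4 turned out 0.09 Å too short, which counts as a hit. The finished ring has N5-C9 at 1.37 Å at the product end of the path and N1-C4 at 1.37 Å.

The next question is the look of the saddle point. By bond order is meant the Wiberg bond order in the IAO basis, by charge the IAO charge, at B3LYP-D3(BJ)/def2-SVP. How far have the bonds come? The new bonds stand at a bond order of 0.24 for N5-C9 at the transition state and a bond order of 0.27 for N1-C4. Inside the partners the calculation has a bond order of 1.43 for N5-N6, a bond order of 2.12 for N6-N1 and a bond order of 2.40 for C9-C4. N5-C9 has covered 20% of the way to its product bond order, and N1-C4 has covered 21% of the way to its product bond order. N1-C4 and N5-C9 are about equally far along at the transition state. The two forming bonds have made 20% of their change in bond order on average at the transition state. The blind forecast that the transition state would be central does not hold: this is an early transition state.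

What remains is the energy of the step. The level is ωB97M-V/def2-TZVP//B3LYP-D3(BJ)/def2-SVP in the gas phase, the energies are given in free energy (harmonic, 1 atm) and a barrier is counted from the complex of the two partners, unless something else is named. Reaching the saddle point costs each partner its own distortion: the electronic distortion energy of partner B at B3LYP-D3(BJ)/def2-SVP in the gas phase, 10.0 kcal/mol, is smaller than that of partner A, 18.1 kcal/mol. Against these stands an electronic interaction energy of -14.6 kcal/mol between the two distorted partners at the transition state at B3LYP-D3(BJ)/def2-SVP in the gas phase. The whole step comes to a -62.8 kcal/mol reaction energy at ωB97M-V/def2-TZVP//B3LYP-D3(BJ)/def2-SVP in the gas phase, in free energy (harmonic, 1 atm), between the minima at the two ends of the path. One figure for the climb is a barrier of 13.6 kcal/mol at B3LYP-D3(BJ)/def2-SVP in the gas phase, in electronic energy, above the separated molecules. The figure that answers the question is a barrier of 25.3 kcal/mol at ωB97M-V/def2-TZVP//B3LYP-D3(BJ)/def2-SVP in the gas phase, in free energy (harmonic, 1 atm), above the complex of the two partners. The blind forecast of 25.0 kcal/mol for the barrier in free energy (harmonic, 1 atm) above the complex of the two partners at ωB97M-V/def2-TZVP//B3LYP-D3(BJ)/def2-SVP in the gas phase turned out 0.3 kcal/mol too low, which counts as a hit.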